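`C[C:9]1=[CH:5]C[CH:3]=[CH:1]1.O=C(C(F)(F)F)[CH:2]=[CH2:6]`

Which of the bonds C5-C2, C3-C6, C5-C9, C1-C3, C2-C6 and C9-C1 have to be made, and which have to be broken, in `C[C:9]1=[CH:5]C[CH:3]=[CH:1]1.O=C(C(F)(F)F)[CH:2]=[CH2:6]>>C[C:9]1=[CH:1][C@H:3]2C[C@@H:5]1[C@@H:2](C(=O)C(F)(F)F)[CH2:6]2`? As drawn, from left to right, this step is a Diels-Alder reaction.

What are the two molecules on the left? One is a five-membered carbon ring with two double bonds, C5-C9 and C1-C3, and a methylene group closing the ring between C3 and C5. The other is an open-chain ketone with a trifluoromethyl group on its carbonyl carbon and a vinyl group made up of C2 and C6.

What stands on the right? A single molecule, a bridged bicycle in which the methylene group forms a one-carbon bridge between C3 and C5.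

Which bonds are new? C5-C2 forms and C3-C6 forms, closing a six-membered ring of C5, C9, C1, C3, C6 and C2.

What becomes of the double bonds? C5-C9, C1-C3 and C2-C6 each drops to a single bond, and C9-C1 rises to a double bond.

What sits at the reacting atoms? C9 bears a methyl group, which the product carries on its new double bond. C2 bears the trifluoroacetyl group, and C6 is a methylene end. The new bond C5-C2 thus joins the ring carbon beside the methyl-bearing C9 to the carbon with the trifluoroacetyl group.

Geometries, harmonic frequencies and energies are all computed at B3LYP-D3(BJ)/def2-SVP in the gas phase; both reaction energies are taken between the separate, relaxed molecules of the two sides, the reactant side's energy being taken off the product side's; in this class two molecules become one. A correction of +5.2 kcal/mol leads from this step's reaction energy of -31.1 kcal/mol in electronic energy to -25.9 kcal/mol with zero-point energy. Joining two molecules into one turns part of their free motion into vibrations; each vibration holds zero-point energy even at absolute zero, and the product side carries more of that energy. Across all classes, over 22,029 computed steps in which two molecules become one (none larger than 28 non-hydrogen atoms), +4.5 kcal/mol is the median correction, and from +3.4 kcal/mol to +5.6 kcal/mol lie four in five; for a step whose class is not counted, that gives: electronic reaction energy plus 4.5 kcal/mol, margin 1.1 kcal/mol. That margin comes from the classes counted, most of them cycloadditions, and holds less often outside them. For the 4,083 steps counted in this class alone the correction has a median of +5.1 kcal/mol and spans +3.6 kcal/mol to +5.6 kcal/mol in four cases of five; the step told here stands inside that range. To estimate the reaction energy with zero-point energy of a further step of this class, add 5.1 kcal/mol to its electronic reaction energy and allow 1.5 kcal/mol, as far as that range reaches from the median; a margin here is on the correction alone, not on the reaction energy's own accuracy. For this step the count of molecules alone leads to -26.6 kcal/mol, the calculation to -25.9 kcal/mol: a gap of 0.7 kcal/mol, inside the count's margin of 1.1 kcal/mol. With the class's median instead, -31.1 kcal/mol plus 5.1 kcal/mol makes -26.0 kcal/mol, 0.1 kcal/mol away from the computed -25.9 kcal/mol, inside the class's margin of 1.5 kcal/mol; here the class's rule comes nearer.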